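`COc1ccc([C:5]2=[CH:6][C:2](=O)[C@@H:4]2OC)cc1>>COc1ccc(/[C:5]([CH:6]=[C:2]=O)=[CH:4]/OC)cc1`

`CO[C@@H:4]1[C:2](=O)[CH:6]=[C:5]1O[Si](C)(C)C>>CO/[CH:4]=[C:5](/O[Si](C)(C)C)[CH:6]=[C:2]=O`

Each of the two reactions drawn here, read from left to right, is an electrocyclic ring opening of a cyclobutenone to a vinylketene.

Both reactions start from the same kind of four-membered carbocycle, with a ketone and a carbon-carbon double bond in one ring. The carbonyl carbon is C2, which keeps its oxygen throughout. C2 is bonded to C6, a ring carbon carrying one hydrogen; C6 is doubly bonded to C5; C5 is bonded to C4. C4 is the saturated ring carbon, bearing one hydrogen and a methoxy group, and it closes the ring through C2-C4. In the 4-methoxyphenyl member and the trimethylsiloxy member alike, C2-C4 breaks and the ring opens to a chain; no bond forms between atoms that were unbonded. C2-C6 rises to a double bond, C5-C4 rises to a double bond, and C6-C5 drops to a single bond. The one group that differs stands on C5. The 4-methoxyphenyl member has a benzene ring attached there through a ring carbon, with a methoxy group para to that attachment. The trimethylsiloxy member has an oxygen attached there, and that oxygen carries a silicon with three methyl groups. C5 is neither end of the breaking bond; it is directly bonded to C4, one of those ends. Each product is an open-chain vinylketene: the ketene carbon C2 is bonded to C6, C6 is bonded to C5, and the new alkene C5-C4 bears the varied group on C5 and the methoxy group on C4.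

Each structure is the one optimised in the gas phase, with the solvent model added by a single-point calculation; all barriers here are electronic energies from one level, B3LYP-D3(BJ)/def2-SVP; either member's barrier starts from the reactant at its lowest located minimum; at 1.0 kcal/mol or less a gap counts as too close to call. For the 4-methoxyphenyl member the barrier in the gas phase is 33.5 kcal/mol, for the trimethylsiloxy member it is 35.2 kcal/mol: the two lie 1.7 kcal/mol apart, and the 4-methoxyphenyl member has the lower barrier. In a conductor-like polarizable continuum model of acetonitrile, the 4-methoxyphenyl member has a barrier of 34.9 kcal/mol and the trimethylsiloxy member one of 35.4 kcal/mol, a gap of 0.5 kcal/mol: too close to call. With the change of medium the 4-methoxyphenyl member's barrier moves by +1.4 kcal/mol and the trimethylsiloxy member's by +0.2 kcal/mol; taken as the trimethylsiloxy member's barrier less the 4-methoxyphenyl member's, the gap is +1.7 kcal/mol in the gas phase and +0.5 kcal/mol in the conductor-like model of acetonitrile, a move of 1.2 kcal/mol. Among 350 counted pairs that 307 reactions of the class form, a single barrier moves by a median of 1.4 kcal/mol, the gap of a pair by a median of 0.4 kcal/mol, signs left aside; eight of ten gaps stay within 0.7 kcal/mol; of the 237 pairs whose gap is called in the gas phase, the order in the conductor-like model of acetonitrile is the same in 213, the reverse in none and too close to call in 24; this pair is among those counted. Should a further pair of this class come up, the gap in the gas phase stands for the gap in the conductor-like model of acetonitrile, give or take 0.7 kcal/mol in eight cases of ten; a barrier by itself moves by 1.4 kcal/mol in the median, at least twice as far as a gap (0.4 kcal/mol); these numbers are on the change of medium alone, not on how true the continuum model is. This pair's gap moves by 1.2 kcal/mol, beyond the allowance of 0.7 kcal/mol; and the order that is called in the gas phase cannot be called in the conductor-like model of acetonitrile.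

How often such an estimate holds was counted on some computed cases of the class; for further cases it may hold less often.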